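`COC(=O)c1ccc([C@@:1]2(C(F)(F)F)[CH2:2][C:8](=O)[O:4]2)cc1`

On C1 of the four-membered ring sit a trifluoromethyl group and a benzene ring that carries a methyl ester at the para position, and the ring neighbours of C1 are the oxygen O4 and the methylene carbon C2: `COC(=O)c1ccc([C@@:1]2(C(F)(F)F)[CH2:2][C:8](=O)[O:4]2)cc1>>COC(=O)c1ccc([C:1](C(F)(F)F)=[CH2:2])cc1.O=[C:8]=[O:4]`. The step drawn here, read from left to right, is a loss of carbon dioxide from a beta-lactone ([2+2] cycloreversion to an alkene). The ring of the reactant has four atoms: C1, C2, C8 and O4. C8 is a carbonyl carbon, with a double-bonded oxygen outside the ring and single bonds to O4 and C2. C2 carries two hydrogens and no other group. C1 has four different substituents, and the drawing fixes its configuration as a stereocentre. Two ring bonds break, C2-C8 and C1-O4, and these two share no atom. The other two ring bonds, C2-C1 and O4-C8, each rise to a double bond. The organic product `COC(=O)c1ccc([C:1](C(F)(F)F)=[CH2:2])cc1` is an alkene with C2 as its terminal methylene; C1 at the other end of the double bond bears the trifluoromethyl group and the aryl ring, and it is no stereocentre there. The second product, `O=[C:8]=[O:4]`, is built from C8, O4 and the carbonyl oxygen of the reactant, with C8 at the centre and a double bond to each oxygen. The barriers told here are electronic energies, all at B3LYP-D3(BJ)/def2-SVP; the zero of every barrier is the reactant at its lowest located minimum; the geometries are those optimised in the gas phase, and a solvent model enters by single-point energies on them. This step has a barrier of 38.4 kcal/mol in the gas phase and one of 36.7 kcal/mol in a conductor-like polarizable continuum model of toluene, and the shift is -1.7 kcal/mol. With 172 steps of this class counted, this change of medium moves the barrier by -2.1 kcal/mol in the median; -3.5 kcal/mol to -0.3 kcal/mol covers eight of ten steps; this step is one of the counted; it lies within that span. With a further step of the class in view, the barrier in the gas phase less 2.1 kcal/mol serves as the estimate of the one in the conductor-like model of toluene, the margin being 1.8 kcal/mol, the span's greatest distance from the median; the margin is as wide as the shift scatters in the class and says nothing of a model's accuracy; more than half of the median shift is margin here (1.8 kcal/mol of 2.1 kcal/mol): the direction carries to a further step, the size much less so. On the present step 38.4 kcal/mol less 2.1 kcal/mol comes out at 36.3 kcal/mol; the barrier computed in the conductor-like model of toluene is 36.7 kcal/mol; the two lie 0.4 kcal/mol apart, inside the margin; had nothing been taken off, 1.7 kcal/mol would lie between the two. B3LYP-D3(BJ)/def2-SVP puts this step's gas-phase barrier too low: on the same geometries ωB97M-V/def2-TZVP gives 46.6 kcal/mol.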